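The bonds to make and the bonds to rework are all named by the labels of this reaction: `FC(F)(F)[C:3]([CH:1]=[CH2:8])=[CH2:4].N#C[C:2]#[C:5]C#N>>N#C[C:2]1=[C:5](C#N)[CH2:4][C:3](C(F)(F)F)=[CH:1][CH2:8]1`. The step drawn here, read from left to right, is a Diels-Alder reaction with an alkyne as the dienophile. Two bonds have to be made, C8-C2 and C4-C5, and no bond breaks outright; the rest of the work is a reshuffling of bond orders. Take the diene first, `[CH2:8]=[CH:1][C:3](=[CH2:4])C(F)(F)F`. It is a chain of four carbons, C8, C1, C3 and C4, with double bonds drawn at C8-C1 and C3-C4 and a single bond drawn at C1-C3. C8 and C4 are both methylene ends, each carrying two hydrogens. C1 carries one hydrogen and C3 carries the trifluoromethyl group, so the two ends of the diene differ: C4 is attached to the carbon with the group, C8 to the carbon with the hydrogen. The partner is `N#C[C:2]#[C:5]C#N`, an alkyne whose carbons C2 and C5 are joined by the triple bond, each with a cyano group on it. Its two ends are alike as drawn, so there is one product whichever way round the diene meets it. In the same step, C8-C1 drops to a single bond, C3-C4 drops to a single bond and C1-C3 rises to a double bond. C2-C5 is drawn triple in the alkyne and double in the product. At the saddle point the reacting atoms form a ring of six. What is new in the product is a six-membered carbon ring, with C8 and C4 as its two methylene groups, the trifluoromethyl group on the double bond at C3, and a cyano group on each carbon of the double bond between C2 and C5. Geometries from B3LYP-D3(BJ)/def2-SVP; on them electronic energies in the gas phase, barriers from the separated molecules. From M06-2X/def2-TZVP to ωB97M-V/def2-TZVP this step's barrier goes from 16.7 kcal/mol to 16.3 kcal/mol: by -0.4 kcal/mol. Among the 78 steps of its class computed alike the median move is +0.1 kcal/mol; between -0.5 kcal/mol and +0.7 kcal/mol lie eight of ten: this step lies inside that span. Between M06-2X/def2-TZVP and ωB97M-V/def2-TZVP the class's median move is small, +0.1 kcal/mol: on a next step of this class computed alike it is the allowance that counts: 0.6 kcal/mol around the barrier at M06-2X/def2-TZVP with the median added, as in eight of ten or more of these steps. Tried on this step: 16.8 kcal/mol expected, 16.3 kcal/mol found at ωB97M-V/def2-TZVP: off by 0.5 kcal/mol, inside the allowance.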